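Question: which bonds does this step make between its two molecules, how far is its reaction energy corrected, and what margin applies to a further step?

In `CC[N-:2]/[N+:4](C)=[N:3]/C.COC(=O)[CH:1]=[CH2:9]>>CC[N:2]1[N:4](C)[N:3](C)[CH2:9][C@H:1]1C(=O)OC`, an ethyl group sits on N2, methyl groups sit on N4 and N3, a methoxycarbonyl group sits on C1, and C9 is a methylene end. The step drawn here, read from left to right, is a 1,3-dipolar cycloaddition of an azimine to an alkene.

The left side holds two molecules: an open chain of three nitrogens, N2, N4 and N3, and methyl acrylate, whose double bond joins C1 and C9. The chain carries a formal negative charge on N2 and a formal positive charge on N4, and N4 is double-bonded to N3. The right side holds one molecule, a saturated ring of five atoms: N2, N4, N3, C9 and C1. Two bonds form: N3-C9 and N2-C1. The ester-bearing carbon is the one bonded to the ethyl-bearing nitrogen. No atom leaves the molecules: N3-N4 drops to a single bond, and C9-C1 drops to a single bond. The product as drawn carries neither formal charge. C1 is drawn there as a stereocentre, with one configuration given.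

In this class two molecules become one; the geometries, the harmonic frequencies and the energies all come from one level, B3LYP-D3(BJ)/def2-SVP in the gas phase; each reaction energy is the difference between the separate, relaxed molecules of the two sides: what the product side has, less what the reactant side has; each species counts as an ideal gas at 1 atm, 298.15 K. A correction of +18.2 kcal/mol leads from this step's reaction energy of -29.6 kcal/mol in electronic energy to -11.4 kcal/mol in free energy. Two molecules end as one, so free motion has turned into vibration: the entropy term alone comes to +14.8 kcal/mol; zero-point energy and thermal enthalpy make up the other +3.4 kcal/mol of the correction. Over 22,021 computed steps of every class in which two molecules become one (up to 28 non-hydrogen atoms), +18.1 kcal/mol is the median correction, and from +16.1 kcal/mol to +19.7 kcal/mol lie four in five; so a step of no known class is estimated by its electronic reaction energy plus 18.1 kcal/mol, with 2.0 kcal/mol as the margin. That count is mostly of cycloadditions, though, and a whole class of any kind can lie outside its margin, often at about 15 kcal/mol. Set apart as this class, 232 counted steps show a median correction of +19.0 kcal/mol, with +17.4 kcal/mol to +19.8 kcal/mol for four in five; this step lies inside that range. The class's rule gives a further step's reaction energy in free energy as its electronic reaction energy plus 19.0 kcal/mol, give or take 1.6 kcal/mol, as far as that range reaches from the median; the two margins come from how far the corrections scatter; the error of the level itself is in neither. The coarser rule, worked on this step, gives -11.5 kcal/mol where the calculation has -11.4 kcal/mol: 0.1 kcal/mol apart, inside the coarser rule's margin of 2.0 kcal/mol. The class's rule yields -29.6 kcal/mol plus 19.0 kcal/mol, that is -10.6 kcal/mol, and leaves 0.8 kcal/mol to the computed -11.4 kcal/mol: inside the class's margin of 1.6 kcal/mol; the nearer estimate is the coarser one.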